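The bonds to account for in `C1C[C:3](=[O+:1][O-:4])C1.Fc1ccccc1C[OH:7]>>Fc1ccccc1C[O:7][C:3]1([O:1][OH:4])CCC1` are C3-O7 and O4-H7, which form, and O7-H7, which breaks. As drawn, from left to right, this step is an addition of the O-H bond of a single water or alcohol molecule across a carbonyl oxide, computed in the gas phase. Partner A is `[O-:4][O+:1]=[C:3]1CCC1`, which bears O1, C3 and O4, and partner B is `[OH:7]Cc1ccccc1F`, which bears H7 and O7.

Partner A holds a four-membered carbon ring. One of its ring carbons, C3, carries O1 by a double bond, and O1, with the formal positive charge, carries the terminal O4, with the formal negative charge. In partner B, O7 holds H7 and stands on a methylene group attached to a benzene ring, and a fluorine sits on the neighbouring ring carbon. In the product, C3 bears O7 and O1 and remains in the ring, and a chain runs from C3 through O1 and O4 to H7. C3-O1 drops to a single bond. H7 has to pass from O7 to O4, and C3 has to take up O7. Where does H7 stand between its two oxygens at the transition state? How far has each bond come there? Does electron density pass from one partner to the other?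

The optimised saddle point shows lengths of 2.01 Å for C3-O7 and 1.36 Å for O4-H7 and 1.12 Å for O7-H7 at the transition state. For scale, the ends of the path carry O7-H7 measuring 0.99 Å at the reactant end of the path, O4-H7 measuring 0.98 Å at the product end of the path and C3-O7 measuring 1.40 Å. On the position of the migrating hydrogen, O4-H7 at the transition state, 1.36 Å, is longer than O7-H7, 1.12 Å.

For the electronic side, the bond orders are of Wiberg's kind, in the IAO basis and the charges are IAO charges. The three drawn bonds have a C3-O7 bond order of 0.33 at the transition state, an O4-H7 bond order of 0.34 and an O7-H7 bond order of 0.55. The bond between C3 and O1 has a C3-O1 bond order of 1.35. Measured against the two ends, C3-O7 stands at 33% of its change in bond order, O4-H7 stands at 29% of its change in bond order and O7-H7 stands at 26% of its change in bond order. Of the two bonds to the migrating hydrogen, O4-H7 and O7-H7 are about equally far along at the transition state. Where between reactant and product does this point lie? In the calculation, the three forming and breaking bonds have made 29% of their change in bond order on average at the transition state, and the transition state is early. Is there an intermediate on the way? Here the path runs in one stage.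

Which atoms carry the motion across the saddle point? The structure has a single imaginary frequency of 540i cm-1. In that motion, of the stretching of the three forming and breaking bonds in the imaginary mode, O4-H7 makes up 60%, and of the stretching of the three forming and breaking bonds in the imaginary mode, C3-O7 makes up 11%. As for electrons passing between the partners, the transition state holds a net charge of -0.02 e on partner A at the transition state and a net charge of 0.02 e on partner B at the transition state.

How high is the barrier? For the energies, unless something else is named, barriers are counted from the separated molecules and given in electronic energy with zero-point energy, in the gas phase, at B3LYP-D3(BJ)/def2-SVP. The calculation gives a -12.2 kcal/mol barrier at B3LYP-D3(BJ)/def2-SVP in the gas phase, in electronic energy with zero-point energy, above the separated molecules. Beside it stands an 8.3 kcal/mol barrier at B3LYP-D3(BJ)/def2-SVP in the gas phase, in electronic energy with zero-point energy, above the complex of the two partners. The depth of the complex is no sharp number here: in a double-zeta basis close partners borrow each other's basis functions, and that lowers both the complex and the transition state by a few kcal/mol against the separated molecules. The minus sign means that the saddle point lies below the separated molecules, which first bind to a complex 20.5 kcal/mol below them.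

A continuum medium changes this picture by a computed amount: at B3LYP-D3(BJ)/def2-SVP, in electronic energy, the SMD (solvation model based on density) continuum model of toluene in place of the gas phase raises the barrier, counted from the separated molecules, by 3.8 kcal/mol, and at B3LYP-D3(BJ)/def2-SVP, in electronic energy, the SMD (solvation model based on density) continuum model of acetonitrile in place of the gas phase raises the barrier, counted from the separated molecules, by 6.5 kcal/mol.

Where does the step end? For the whole step, the calculation arrives at a reaction energy of -49.3 kcal/mol at B3LYP-D3(BJ)/def2-SVP in the gas phase, in electronic energy with zero-point energy, between the separate, relaxed molecules of the two sides.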